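Groups first, straight off the drawing. In `CCC[S@@:6](=O)CC` the reacting sulfur, S6, carries a propyl group, an ethyl group and one oxygen. In `C[C:5](=[O:7])[O:2][OH:8]`, peracetic acid, C5 carries a methyl group, a doubly bonded O7 and a singly bonded O2; O2 is tied to O8, and O8 carries H8. The reaction as drawn: `CCC[S@@:6](=O)CC.C[C:5](=[O:7])[O:2][OH:8]>>CCC[S@@:6](=O)(CC)=[O:8].C[C:5]([OH:7])=[O:2]`. As drawn, from left to right, this step is an oxidation of a sulfoxide to a sulfone by a peracid. The barrier is computed for the neutral sulfoxide and the neutral peracid in the gas phase, so it gives no rate, and this step alone does not show how a sulfoxide compares with its sulfide. The peroxide link is the place to look: O8 is the atom that moves to sulfur, and H8 moves to O7 within the same acid molecule. Two bonds break, O8-O2 and O8-H8, and two form, S6-O8 and H8-O7. The carbon end of the acid changes too: O2-C5 rises to a double bond and C5-O7 drops to a single bond. New in `CCC[S:6](=O)(=[O:8])CC` is O8 on S6, which now bears two doubly bonded oxygens next to its propyl and ethyl groups. New in `C[C:5](=[O:2])[OH:7]` is the former H8 on O7, and C5 now holds O2 as its doubly bonded oxygen. The two barriers told here count from the separated molecules; in this class two molecules meet at the saddle point; all at B3LYP-D3(BJ)/def2-SVP, geometries and harmonic frequencies too, as ideal gases at 298.15 K and 1 atm each. The Gibbs free energy of activation is the electronic barrier plus the changes in zero-point energy and thermal enthalpy, plus the entropy term, which is minus the temperature times the change in entropy. In free energy the barrier of this step reads 15.2 kcal/mol, in electronic energy 4.1 kcal/mol: they differ by the correction, +11.1 kcal/mol. By itself the entropy term is +11.0 kcal/mol: two molecules that moved freely are one unit at the saddle point, and that motion is now vibration. Over 53 counted steps of the class: a median correction of +11.0 kcal/mol, +10.4 kcal/mol to +11.7 kcal/mol for four in five; this step's correction lies inside that range. Adding 11.0 kcal/mol to the electronic barrier of each of these steps gave the one in free energy to within 0.7 kcal/mol in at least four cases in five: the margin to keep. For this step the sum is 15.1 kcal/mol, the computed barrier 15.2 kcal/mol: a gap of 0.1 kcal/mol, inside the margin.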